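What can be read off the drawing before anything is calculated? In `[NH2:7][C-:2]=[NH2+]` the carbon C2 bears a formal negative charge and stands between two nitrogens, one of them formally positive; the other, N7, carries H7. In `[CH3:10][CH2:4][CH:9]=[O:6]` the carbonyl carbon C9 is double-bonded to O6 and joined to the methylene carbon C4, and C4 carries the methyl carbon C10. Now the product, `[H]/[N:7]=[C:2](\N)[CH2:4][CH:9]([CH3:10])[OH:6]`. There C2 is bonded to C4, C4 and C10 are each bonded to C9, and the former H7 sits on O6. So three bonds form, C4-C2, C9-C10 and O6-H7; two break, C4-C10 and N7-H7; C2-N7 rises to a double bond; and C9-O6 drops to a single bond, as does the bond from C2 to the other nitrogen. All of these changes belong to one step with one saddle point.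

The saddle point and the minima on both sides were optimised at B3LYP-D3(BJ)/def2-SVP, and every other level here is a single point on those geometries. What has to be known? How high is this saddle point above the separated molecules, and how far does that number differ from level to level? Energies are given in electronic energy at B3LYP-D3(BJ)/def2-SVP in the gas phase, unless something else is named, and a barrier is counted from the separated molecules. The calculation gives this step a 50.1 kcal/mol barrier in electronic energy above the separated molecules at B3LYP-D3(BJ)/def2-SVP in the gas phase.

Is that number tied to the level behind it? The next single point brings a 55.6 kcal/mol barrier in electronic energy above the separated molecules at M06-2X/def2-TZVP//B3LYP-D3(BJ)/def2-SVP in the gas phase. Set against B3LYP-D3(BJ)/def2-SVP, M06-2X/def2-TZVP//B3LYP-D3(BJ)/def2-SVP raises the barrier, counted from the separated molecules, by 5.5 kcal/mol, both in electronic energy in the gas phase. And a third level? Its single point brings a 57.4 kcal/mol barrier in electronic energy above the separated molecules at ωB97M-V/def2-TZVP//B3LYP-D3(BJ)/def2-SVP in the gas phase. Set against B3LYP-D3(BJ)/def2-SVP, ωB97M-V/def2-TZVP//B3LYP-D3(BJ)/def2-SVP raises the barrier, counted from the separated molecules, by 7.3 kcal/mol, both in electronic energy in the gas phase.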